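`C/[CH:5]=[CH:7]\C.C[N:9](O)[C:2](=O)O`

Notes to self: the ring to keep in view holds four atoms at the saddle point, C2, C7, C5 and N9, in this reaction: `C/[CH:5]=[CH:7]\C.C[N:9](O)[C:2](=O)O>>C[C@H:5]([C@H:7](C)[C:2](=O)O)[N:9](C)O`. In this step, as in every member of its class, a carbon-carbon bond forms, a carbon-nitrogen bond forms, a carbon-nitrogen bond breaks and a carbon-carbon double bond becomes a single bond; the members are steps that start from two molecules, all from a public data set and recomputed here. The sorting looks at the changing bonds and at which of them share an atom, at nothing beyond in the molecules; the members hold up to 10 non-hydrogen atoms.

Start with the two molecules. The alkene is a chain of four carbons with its double bond in the middle, between C5 and C7. Each of these two carbons bears one hydrogen and one methyl group, and the two methyl groups are drawn cis. The other molecule is a carbamic acid. Its nitrogen, N9, bears a methyl group, a hydroxy group and the carbonyl carbon C2. C2 bears a doubly bonded oxygen and a hydroxy group besides N9. Neither molecule has a formal charge anywhere as drawn, and neither contains a ring.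

Now the bonds, by label. N9-C2 breaks, and its two atoms end up on opposite carbons of the alkene: C2-C7 forms at one end of the double bond and N9-C5 forms at the other. C7-C5 drops to a single bond.

Two molecules give one open-chain product, with C5 and C7 standing between N9 and C2. What is new in it: C7 now bears a carboxylic acid group through C2, and C5 now bears the nitrogen with its methyl and hydroxy groups. C5 and C7 are both stereocentres in the drawn product, each with four different groups.

The two barriers told here count from the separated molecules; in this class two molecules meet at the saddle point; all at B3LYP-D3(BJ)/def2-SVP, geometries and harmonic frequencies too, as ideal gases at 298.15 K and 1 atm each. A Gibbs free energy of activation adds to the electronic barrier the changes in zero-point energy, thermal enthalpy and, times minus the temperature, entropy. For this step the calculation gives 43.3 kcal/mol in electronic energy and 57.5 kcal/mol in free energy: its correction is +14.2 kcal/mol. +14.3 kcal/mol is the entropy term by itself: where two molecules moved and turned freely, one unit does so at the saddle point, and the rest has become vibration. 210 of this class's steps give a median correction of +14.1 kcal/mol; their middle four fifths span +12.6 kcal/mol to +15.5 kcal/mol; the step told here lies inside that range. A margin of 1.5 kcal/mol around the electronic barrier plus 14.1 kcal/mol took in at least four in five of these steps: keep it for a further step. On this step the rule predicts 57.4 kcal/mol, the calculation finds 57.5 kcal/mol, 0.1 kcal/mol away, inside the margin.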